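The step as drawn is `c1ccc([C:3]#[N+:9][S-:1])cc1.C[C:6](c1ccoc1)=[CH2:8]>>C[C@@:6]1(c2ccoc2)[C:3](c2ccccc2)=[N:9][S:1][CH2:8]1`. On the left, C3 carries a phenyl ring and is triply bonded to N9, which bears the positive formal charge. N9 is bonded to S1, which bears the negative formal charge. In the partner, C6 carries a methyl group and a furan ring, joined through a ring carbon next to the oxygen-bound carbon, and is doubly bonded to C8, a methylene end.

Which bonds must change to reach the right-hand side? C3-C6 forms and S1-C8 forms. C6-C8 drops to a single bond. C3-N9 is drawn triple on the left and double on the right. C3 keeps its phenyl ring, C6 keeps its methyl group and furan ring, and S1 ends up bonded to both N9 and C8. The product carries no formal charges, and its new ring has five members.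

What kind of reaction is this, read from the drawing?

The step drawn here, read from left to right, is a 1,3-dipolar cycloaddition of a nitrile sulfide to an alkene.

How high is the saddle point between these two sides? A height needs a convention: unless something else is named, an energy here is an electronic energy at ωB97M-V/def2-TZVP on geometries from B3LYP-D3(BJ)/def2-SVP in the gas phase and a barrier is counted from the separated molecules. The calculation finds a 9.0 kcal/mol barrier above the separated molecules, in electronic energy at ωB97M-V/def2-TZVP//B3LYP-D3(BJ)/def2-SVP in the gas phase.

What becomes of that figure when the structures stay as they are and the energy method changes?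

One set of structures, the saddle point and the minima on both sides as optimised at B3LYP-D3(BJ)/def2-SVP, gives a barrier in electronic energy above the separated molecules in the gas phase of 5.6 kcal/mol at B3LYP-D3(BJ)/def2-SVP, 11.5 kcal/mol at M06-2X/def2-TZVP, 10.0 kcal/mol at ωB97X-D/6-311+G(d,p), 8.7 kcal/mol at ωB97X-D/def2-SVP and 9.0 kcal/mol at ωB97M-V/def2-TZVP.

How far does each of the other levels stand from the one that produced the geometries? Take the method with the small basis set to begin with: in electronic energy in the gas phase, the change from B3LYP-D3(BJ)/def2-SVP to ωB97X-D/def2-SVP//B3LYP-D3(BJ)/def2-SVP raises the barrier, counted from the separated molecules, by 3.1 kcal/mol. Next, for that same method with the other basis set, in electronic energy in the gas phase, the change from B3LYP-D3(BJ)/def2-SVP to ωB97X-D/6-311+G(d,p)//B3LYP-D3(BJ)/def2-SVP raises the barrier, counted from the separated molecules, by 4.4 kcal/mol. The third comparison brings in a different method again: in electronic energy in the gas phase, the change from B3LYP-D3(BJ)/def2-SVP to M06-2X/def2-TZVP//B3LYP-D3(BJ)/def2-SVP raises the barrier, counted from the separated molecules, by 5.9 kcal/mol.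

Where does the step lead, once the ring has closed?

The step has a reaction energy that comes to -37.3 kcal/mol between the minima at the two ends of the path, in electronic energy at ωB97M-V/def2-TZVP//B3LYP-D3(BJ)/def2-SVP in the gas phase. The same path shows a reaction energy that comes to -26.3 kcal/mol between the minima at the two ends of the path, in electronic energy at B3LYP-D3(BJ)/def2-SVP in the gas phase.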